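Start with what the drawing itself shows, and ask what it leaves open: `C[N-:7][N+:6]#[C:9]c1ccccc1F.N#CC[N:8]=[CH2:4]>>C[N:7]1[N:6]=[C:9](c2ccccc2F)[N:8](CC#N)[CH2:4]1`. A methyl group sits on N7, which carries the formal negative charge. N6, next to it, carries the formal positive charge, and C9 beyond it bears a phenyl ring with a fluorine beside the point of attachment. Partner A is `C[N-:7][N+:6]#[C:9]c1ccccc1F`, which bears N6, N7 and C9, and partner B is `[CH2:4]=[N:8]CC#N`, which bears C4 and N8. In the second molecule a cyanomethyl group sits on N8, and C4 is a methylene end doubly bonded to N8. The step drawn here, read from left to right, is a 1,3-dipolar cycloaddition of a nitrile imine to an imine.

Two bonds have to form, C9-N8 and N7-C4, and they close a five-membered ring of N7, N6, C9, N8 and C4. The triple bond C9-N6 is drawn double in the product, and N8-C4 drops to a single bond. None of that says how far each bond has come at the saddle point, what the climb costs, or where the step ends, so each of these has to be asked in turn.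

What does the geometry at the transition state look like? The optimised structure has 2.21 Å for C9-N8 and 2.31 Å for N7-C4 at the transition state. How far has each new bond come? Bond order is the measure for that, and charges are IAO charges and bond orders are Wiberg bond orders in the IAO basis, at B3LYP-D3(BJ)/def2-SVP. The bond order of C9-N8 at the transition state, 0.24, and that of N7-C4, 0.25, are about the same. Set against the product, C9-N8 has covered 22% of the way to its product bond order at the transition state, and N7-C4 has covered 23% of the way to its product bond order. Which of the two has come further, then? N7-C4 and C9-N8 are about equally far along at the transition state, with a synchronicity of 0.98 at the transition state. This is an early transition state, and the path runs in one stage.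

What of the bonds already present in the reactants? The same structure has a C9-N6 bond order of 2.05 at the transition state, with an N8-C4 bond order of 1.69 and an N7-N6 bond order of 1.43.

Does the motion across the saddle point treat the two new bonds alike? The structure carries a single imaginary frequency of 274i cm-1, and of the stretching of the two forming bonds in the imaginary mode, C9-N8 makes up 65%.

Which partner gives electrons to the other? Partner A has given up 0.09 e of charge at the transition state, and partner B has taken up 0.09 e of charge at the transition state.

Energies come next: what follows is free energy (harmonic, 1 M) at ωB97M-V/def2-TZVP on geometries from B3LYP-D3(BJ)/def2-SVP in the gas phase, with each barrier counted from the separated molecules, wherever nothing else is named. What does it cost to bend each partner into its shape at the saddle point? The electronic distortion energy of partner B at B3LYP-D3(BJ)/def2-SVP in the gas phase, 4.0 kcal/mol, is smaller than that of partner A, 11.0 kcal/mol. And what comes back once the two bent partners meet? The calculation finds an electronic interaction energy of -20.2 kcal/mol between the two distorted partners at the transition state at B3LYP-D3(BJ)/def2-SVP in the gas phase.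

How high is the climb from the separated molecules? The step comes out with a 14.8 kcal/mol barrier in free energy (harmonic, 1 M) above the separated molecules at ωB97M-V/def2-TZVP//B3LYP-D3(BJ)/def2-SVP in the gas phase. And where does it end? The ring product lies at a -47.2 kcal/mol reaction energy in free energy (harmonic, 1 M) between the separate, relaxed molecules of the two sides at ωB97M-V/def2-TZVP//B3LYP-D3(BJ)/def2-SVP in the gas phase.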